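What happens, bond by bond, in `CS(=O)(=O)[N:7]=[N+:1]=[N-:4].C=[C:2]=[CH2:8]>>C=[C:2]1[N:4]=[N:1][N:7](S(C)(=O)=O)[CH2:8]1`?

Let us read the groups off the drawing before anything else. Partner A is `CS(=O)(=O)[N:7]=[N+:1]=[N-:4]`, which bears N1, N4 and N7, and partner B is `C=[C:2]=[CH2:8]`, which bears C2 and C8. N7 carries the sulfonyl group with its methyl, N1 stands in the middle of the three nitrogens, and N4 is the end nitrogen, bonded to N1 alone. On the other side, C2 is the central carbon, with a double bond to C8 and another to a methylene end, and C8 is itself a methylene end carrying two hydrogens.

Comparing the two sides of the drawing, N7-C8 and N4-C2 form, and a ring of five atoms closes: N7, N1, N4, C2 and C8. C8-C2 drops to a single bond, and N7-N1 drops to a single bond as well. The other methylene stays outside the ring, still double-bonded to C2. As drawn, from left to right, this step is a 1,3-dipolar cycloaddition of an azide to an alkene.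

That leaves questions the drawing cannot answer. How far apart do the reacting atoms stand at the saddle point? Which of the two new bonds has come further there? Which partner gives up electrons? What does it cost to bend each partner into shape? How high is the climb, and where does the step end?

A word on terms comes next: the charges are IAO charges and the bond orders are of Wiberg's kind, in the IAO basis, at B3LYP-D3(BJ)/def2-SVP. The optimised structure of the saddle point has N7-C8 at 2.24 Å and N4-C2 at 2.12 Å at the transition state. For comparison, the ring closes with an N7-C8 distance of 1.47 Å at the product end of the path and an N4-C2 distance of 1.42 Å. As for progress, N7-C8 has covered 29% of the way to its product bond order at the transition state, and N4-C2 has covered 30% of the way to its product bond order. Which bond has come further? At the transition state, N4-C2 and N7-C8 are about equally far along. Inside the partners, the same structure has an N7-N1 bond order of 1.37 at the transition state, a C8-C2 bond order of 1.60 and an N1-N4 bond order of 2.16. Where does this point lie between the two ends? The transition state is early, and the path has a single stage.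

Now the electrons: partner B has given up 0.09 e of charge at the transition state, and partner A has taken up 0.09 e of charge at the transition state.

Energies enter here. The level is PBE0-D3(BJ)/def2-TZVP//B3LYP-D3(BJ)/def2-SVP in the gas phase, the energies are given in free energy (low modes after Grimme, 1 atm) and a barrier is counted from the complex of the two partners, unless something else is named. For the cost of bending, in the calculation the electronic distortion energy of partner A at B3LYP-D3(BJ)/def2-SVP in the gas phase, 23.5 kcal/mol, is larger than that of partner B, 8.6 kcal/mol. Set beside those costs is an electronic interaction energy of -16.0 kcal/mol between the two distorted partners at the transition state at B3LYP-D3(BJ)/def2-SVP in the gas phase.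

And the climb? The calculation gives a 25.2 kcal/mol barrier at PBE0-D3(BJ)/def2-TZVP//B3LYP-D3(BJ)/def2-SVP in the gas phase, in free energy (low modes after Grimme, 1 atm), above the complex of the two partners.

The step ends, as computed, with a reaction energy of -32.8 kcal/mol at PBE0-D3(BJ)/def2-TZVP//B3LYP-D3(BJ)/def2-SVP in the gas phase, in free energy (low modes after Grimme, 1 atm), between the minima at the two ends of the path.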